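On the whiteboard we have the reaction as drawn: `COC(=O)[C:4](C#N)=[N+:1]=[N-:8].N#C[CH:7]=[CH2:9]>>COC(=O)[C@:4]1(C#N)[N:1]=[N:8][CH2:9][C@H:7]1C#N`. Of the diazo group's two nitrogens and the alkene's two carbons, whose charge changes most on the way to the transition state? We see a diazo compound whose diazo carbon bears a methyl ester group and a cyano group, and an alkene with a cyano group on one carbon. C4-C7 forms and N8-C9 forms, and a ring of five atoms closes. For the starting point, at the reactant end of the path the two partners lie side by side in one complex.

Atom by atom, the IAO charge, at B3LYP-D3(BJ)/def2-SVP, in e at the reactant end of the path, then at the transition state, then at the product end: C4 -0.14, -0.05, 0.01; N1 0.27, 0.11, -0.09; N8 0.01, -0.01, -0.06; C7 -0.18, -0.18, -0.16; C9 -0.22, -0.24, -0.17. In the calculation, among the labelled atoms N1 has become more negative by 0.16 e on the way to the transition state, more than any other. N1 is the inner nitrogen of the diazo group, drawn with the positive formal charge, bonded to the diazo carbon on one side and to the terminal nitrogen on the other. Between the diazo compound and the alkene, neither partner's net charge reaches 0.05 e at the transition state.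

Once more in the order reactant end of the path, transition state, product end, the bonds that change have these Wiberg orders (IAO basis, at B3LYP-D3(BJ)/def2-SVP): C4-C7 0.00, 0.32, 0.95; N8-C9 0.00, 0.48, 1.00; C4-N1 1.26, 1.17, 0.89; C7-C9 1.89, 1.41, 0.95; N1-N8 2.50, 2.24, 2.00. The synchronicity at the transition state is 0.82: it is counted only over the bonds that form or break (C4-C7 and N8-C9), not over those that only change their order, and 1 would mean that all of them have gone through the same share of their change in bond order. N8-C9 joins the terminal nitrogen of the diazo group to the methylene end of the alkene, and N8-C9 makes up 58% of the stretching of the two forming bonds in the transition state's imaginary mode (459i cm-1): the largest share. Added up over the changing bonds that end at one atom, the Wiberg orders at the reactant end of the path, at the transition state and at the product end come to: N1 (C4-N1 and N1-N8): 3.76, 3.41, 2.89, at the transition state neither lowest nor highest by as much as 0.10. For the ring closure of the diazo compound with the alkene we arrive at a barrier in electronic energy above the separated molecules at ωB97M-V/def2-TZVP//B3LYP-D3(BJ)/def2-SVP in the gas phase that comes to 22.5 kcal/mol.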